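Which bonds does the step `C[C:4](C#N)=[CH2:8].FC(F)(F)[C:10](=[O:3])[O:2][OH:5]>>C[C@@:4]1(C#N)[CH2:8][O:5]1.FC(F)(F)[C:10]([OH:3])=[O:2]` make, which does it break, and what stands at the reacting atoms? The step drawn here, read from left to right, is an epoxidation of an alkene by a peracid (the Prilezhaev reaction). C8-O5, C4-O5 and H5-O3 are the three new bonds, and O5-H5 and O5-O2 are the two that break. On the left stands the alkene `[CH2:8]=[C:4](C)C#N`, in which C4 carries a methyl group and a cyano group, and C8 is a methylene end with two hydrogens. C8-C4 drops to a single bond. The second molecule on the left is the peracid `[O:3]=[C:10]([O:2][OH:5])C(F)(F)F`. Its C10 carries a trifluoromethyl group, the doubly bound O3 and the singly bound O2, and the peroxide link runs from O2 to O5, the oxygen that bears H5. C10-O3 drops to a single bond, and O2-C10 rises to a double bond. On the right stands the epoxide `C[C@@:4]1(C#N)[CH2:8][O:5]1`, a three-membered ring of two carbons and one oxygen. Its C4 is a stereocentre, and the drawing gives it one configuration. Beside the epoxide stands trifluoroacetic acid `[O:2]=[C:10]([OH:3])C(F)(F)F`, whose acid group consists of C10, the hydroxyl oxygen O3 with the former H5, and the carbonyl oxygen O2.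

A reaction energy is the difference between the separate, relaxed molecules of the two sides; one set of geometries, optimised at B3LYP-D3(BJ)/def2-SVP, serves both levels; the comparison is of electronic energies in the gas phase. This step's reaction energy reads -52.7 kcal/mol at M06-2X/def2-TZVP and -49.6 kcal/mol at ωB97M-V/def2-TZVP: a shift of +3.1 kcal/mol. Within the class, over 503 counted steps, the median shift is +3.1 kcal/mol, with eight of ten between +2.5 kcal/mol and +3.8 kcal/mol; this step is among those counted and lies inside that span. For a further step in this class, add 3.1 kcal/mol to the value at M06-2X/def2-TZVP, and the result estimates that step's reaction energy at ωB97M-V/def2-TZVP; 0.7 kcal/mol is the margin, as far as that span reaches from the median; the margin is on the shift between the two levels alone, not on how accurate either level is. Worked on this step, -52.7 kcal/mol plus 3.1 kcal/mol makes -49.6 kcal/mol: the value at ωB97M-V/def2-TZVP, to the tenth.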